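Start with what is drawn and trust nothing more yet: `C/[N+:5]([O-:7])=[CH:4]/c1ccc(F)cc1.C[C:6]#[C:9]C(F)F>>C[N:5]1[O:7][C:6](C)=[C:9](C(F)F)[C@@H:4]1c1ccc(F)cc1`. C4 carries one hydrogen and a para-fluorophenyl ring. Its neighbour N5 carries a methyl group and the formal positive charge, and O7 on N5 bears the formal negative charge. On the other partner, C6 carries a methyl group and C9 a difluoromethyl group.

As drawn, from left to right, this step is a 1,3-dipolar cycloaddition of a nitrone to an alkyne.

Which bonds have to change? Two bonds form, C4-C9 and O7-C6, and C4-N5 drops to a single bond. The triple bond between C6 and C9 is drawn as a double bond in the product, inside a ring of five atoms: N5, O7, C6, C9 and C4.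

What should all this cost? The forecaster reasoned that the aryl ring on C4 would be partly decoupled as this carbon pyramidalized, raising the barrier somewhat. It reasoned that an alkyne with one activating group and a methyl group on its other end should be a mediocre partner. And what should the step release? The forecaster reasoned that two sigma bonds replacing two pi bonds should make the step strongly exothermic. It reasoned that an alkyne should release more energy than an alkene since a triple bond's pi bond should be weaker. It expected the new ring to cost little.

How high is the climb, then? Any figure needs its terms fixed in advance: unless something else is named, an energy here is an electronic energy at ωB97M-V/def2-TZVP on geometries from B3LYP-D3(BJ)/def2-SVP in the gas phase and a barrier is counted from the complex of the two partners. On those terms the calculation arrives at a barrier that comes to 19.1 kcal/mol in electronic energy above the complex of the two partners at ωB97M-V/def2-TZVP//B3LYP-D3(BJ)/def2-SVP in the gas phase. The blind forecast of 17.0 kcal/mol for the barrier in electronic energy above the complex of the two partners at ωB97M-V/def2-TZVP//B3LYP-D3(BJ)/def2-SVP in the gas phase turned out 2.1 kcal/mol too low.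

But what kind of energy is that figure? Zero-point energy is the vibrational energy that a molecule keeps even in its lowest vibrational state, and a bare electronic energy leaves it out. With that term included, the saddle point stands at a barrier that comes to 19.2 kcal/mol in electronic energy with zero-point energy above the complex of the two partners at ωB97M-V/def2-TZVP//B3LYP-D3(BJ)/def2-SVP in the gas phase. Enthalpy brings a barrier that comes to 18.2 kcal/mol in enthalpy above the complex of the two partners at ωB97M-V/def2-TZVP//B3LYP-D3(BJ)/def2-SVP in the gas phase.

Does free energy change the answer? The harmonic treatment yields a barrier that comes to 21.9 kcal/mol in free energy (harmonic, 1 atm) above the complex of the two partners at ωB97M-V/def2-TZVP//B3LYP-D3(BJ)/def2-SVP in the gas phase. On the geometry's own level, the barrier, counted from the complex of the two partners, rises by 2.8 kcal/mol when free energy (harmonic, 1 atm) takes the place of electronic energy at B3LYP-D3(BJ)/def2-SVP in the gas phase. What about the low modes? Their separate treatment yields a barrier that comes to 20.8 kcal/mol in free energy (low modes after Grimme, 1 atm) above the complex of the two partners at ωB97M-V/def2-TZVP//B3LYP-D3(BJ)/def2-SVP in the gas phase. On that same geometry level, the barrier, counted from the complex of the two partners, rises by 1.7 kcal/mol when free energy (low modes after Grimme, 1 atm) takes the place of electronic energy at B3LYP-D3(BJ)/def2-SVP in the gas phase. And the standard state? The two treatments then give a barrier that comes to 21.9 kcal/mol in free energy (harmonic, 1 M) above the complex of the two partners at ωB97M-V/def2-TZVP//B3LYP-D3(BJ)/def2-SVP in the gas phase and a barrier that comes to 20.8 kcal/mol in free energy (low modes after Grimme, 1 M) above the complex of the two partners at ωB97M-V/def2-TZVP//B3LYP-D3(BJ)/def2-SVP in the gas phase.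

Is the figure tied to one functional? Hold the structures still and swap the method: keeping the structures of the saddle point and of the minima on both sides as B3LYP-D3(BJ)/def2-SVP gave them, the barrier in electronic energy above the complex of the two partners in the gas phase is 17.7 kcal/mol at B3LYP-D3(BJ)/def2-SVP, 19.8 kcal/mol at M06-2X/6-311+G(d,p), 18.1 kcal/mol at M06-2X/6-31G(d), 17.7 kcal/mol at PBE0-D3(BJ)/def2-TZVP and 19.1 kcal/mol at ωB97M-V/def2-TZVP. Set against the geometry's own level, going from B3LYP-D3(BJ)/def2-SVP to M06-2X/6-311+G(d,p)//B3LYP-D3(BJ)/def2-SVP, in electronic energy in the gas phase, raises the barrier, counted from the complex of the two partners, by 2.1 kcal/mol. With another basis set, going from B3LYP-D3(BJ)/def2-SVP to M06-2X/6-31G(d)//B3LYP-D3(BJ)/def2-SVP, in electronic energy in the gas phase, moves the barrier, counted from the complex of the two partners, by 0.4 kcal/mol: the two values count as about the same. A different functional completes the comparison: going from B3LYP-D3(BJ)/def2-SVP to PBE0-D3(BJ)/def2-TZVP//B3LYP-D3(BJ)/def2-SVP, in electronic energy in the gas phase, moves the barrier, counted from the complex of the two partners, by 0.0 kcal/mol: the two values count as about the same.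

Where does the step lead? The path ends with a -38.2 kcal/mol reaction energy in electronic energy between the minima at the two ends of the path at B3LYP-D3(BJ)/def2-SVP in the gas phase. The step also shows a -43.2 kcal/mol reaction energy in electronic energy between the minima at the two ends of the path at ωB97M-V/def2-TZVP//B3LYP-D3(BJ)/def2-SVP in the gas phase. The blind forecast of -41.0 kcal/mol for the reaction energy in electronic energy between the minima at the two ends of the path at ωB97M-V/def2-TZVP//B3LYP-D3(BJ)/def2-SVP in the gas phase turned out 2.2 kcal/mol too high.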